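`C[Si](C)(C)[C:5]1=[N:9][C@@H:2](C)[CH2:3]1`

Notes to self on this azetine. The ring as drawn has four atoms: C5, N9, C2 and C3. A trimethylsilyl group sits on C5, which carries the double bond to N9. A methyl group and a hydrogen sit on C2, next to N9, and C3 is a methylene carbon between C2 and C5.

The step as drawn: `C[Si](C)(C)[C:5]1=[N:9][C@@H:2](C)[CH2:3]1>>C[Si](C)(C)[C:5](=[CH2:3])/[N:9]=[CH:2]/C`.

The step drawn here, read from left to right, is a four-electron ring opening of a 1-azetine.

Reading the two sides, C3-C2 breaks. C3-C5 rises to a double bond, N9-C2 rises to a double bond, and C5-N9 drops to a single bond. The ring is gone on the right: an open chain with a methylene end on C5, and N9 linking C5 to C2.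

The saddle point and the minima on both sides were optimised at B3LYP-D3(BJ)/def2-SVP, and every other level here is a single point on those geometries. What does each of those levels do to the barrier, and in which direction? And what height does each one give?

The level is B3LYP-D3(BJ)/def2-SVP in the gas phase and the energies are given in electronic energy, unless something else is named; a barrier is counted from the reactant at its lowest located minimum.

Shifts come first. I start with the level that differs from the geometry's own level in the dispersion term alone.

Set against B3LYP-D3(BJ)/def2-SVP, B3LYP/def2-SVP//B3LYP-D3(BJ)/def2-SVP moves the barrier, counted from the reactant at its lowest located minimum, by 0.3 kcal/mol, which counts as about the same, both in electronic energy in the gas phase.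

Next, one basis set for another, with the dispersion term kept.

Set against B3LYP-D3(BJ)/def2-SVP, B3LYP-D3(BJ)/6-31G(d)//B3LYP-D3(BJ)/def2-SVP moves the barrier, counted from the reactant at its lowest located minimum, by 1.0 kcal/mol, which counts as about the same, both in electronic energy in the gas phase.

Now the dispersion term off and the other basis set, both at once.

Set against B3LYP-D3(BJ)/def2-SVP, B3LYP/6-31G(d)//B3LYP-D3(BJ)/def2-SVP raises the barrier, counted from the reactant at its lowest located minimum, by 1.3 kcal/mol, both in electronic energy in the gas phase.

The last one has another functional and another basis set.

Set against B3LYP-D3(BJ)/def2-SVP, PBE0-D3(BJ)/def2-TZVP//B3LYP-D3(BJ)/def2-SVP raises the barrier, counted from the reactant at its lowest located minimum, by 1.7 kcal/mol, both in electronic energy in the gas phase.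

Now the heights themselves, in the same order. The geometry's own level starts the list, and the calculation has a 31.5 kcal/mol barrier in electronic energy above the reactant at its lowest located minimum at B3LYP-D3(BJ)/def2-SVP in the gas phase. Next comes a 31.8 kcal/mol barrier in electronic energy above the reactant at its lowest located minimum at B3LYP/def2-SVP//B3LYP-D3(BJ)/def2-SVP in the gas phase. The third entry is a 32.4 kcal/mol barrier in electronic energy above the reactant at its lowest located minimum at B3LYP-D3(BJ)/6-31G(d)//B3LYP-D3(BJ)/def2-SVP in the gas phase. Then I note a 32.7 kcal/mol barrier in electronic energy above the reactant at its lowest located minimum at B3LYP/6-31G(d)//B3LYP-D3(BJ)/def2-SVP in the gas phase. The list closes with a 33.2 kcal/mol barrier in electronic energy above the reactant at its lowest located minimum at PBE0-D3(BJ)/def2-TZVP//B3LYP-D3(BJ)/def2-SVP in the gas phase.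

What about the two ends of the step, the azetine and the open chain? The same order of levels applies here. The step starts with a reaction energy of -10.1 kcal/mol in electronic energy between the separate, relaxed molecules of the two sides at B3LYP-D3(BJ)/def2-SVP in the gas phase. Next comes a reaction energy of -9.3 kcal/mol in electronic energy between the separate, relaxed molecules of the two sides at B3LYP/def2-SVP//B3LYP-D3(BJ)/def2-SVP in the gas phase. The third entry is a reaction energy of -8.4 kcal/mol in electronic energy between the separate, relaxed molecules of the two sides at B3LYP-D3(BJ)/6-31G(d)//B3LYP-D3(BJ)/def2-SVP in the gas phase. Then I note a reaction energy of -7.6 kcal/mol in electronic energy between the separate, relaxed molecules of the two sides at B3LYP/6-31G(d)//B3LYP-D3(BJ)/def2-SVP in the gas phase. The list closes with a reaction energy of -5.4 kcal/mol in electronic energy between the separate, relaxed molecules of the two sides at PBE0-D3(BJ)/def2-TZVP//B3LYP-D3(BJ)/def2-SVP in the gas phase.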